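The bonds to be made and broken are read off `O=[C:8]=[C:6](F)F.CC(=O)C(C)(C)[C:4]#[CH:1]>>CC(=O)C(C)(C)[C:4]1=[CH:1][C:6](F)(F)[C:8]1=O`: C6-C1 forms and C8-C4 forms, and no bond breaks outright. C6-C8, a double bond in the ketene, drops to a single bond in the product. C4-C1, the triple bond of the alkyne, stands as a double bond in the product. The drawn product has a ring of four carbons, running from C4 to C1, on to C6 and C8, and back to C4. C6 carries both fluorines, C8 carries the oxygen, C1 keeps its hydrogen, and C4 stays joined to the carbon that bears two methyl groups and the acetyl group.

The step drawn here, read from left to right, is a [2+2] cycloaddition of a ketene with an alkyne to a cyclobutenone.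

The saddle point of this step and the minima on both sides were optimised at B3LYP-D3(BJ)/def2-SVP; every other level in this discussion is a single point on those structures. How high is the barrier at each of these levels? How far apart do the levels put it? And what becomes of the reaction energy on the same structures?

Unless something else is named, an energy here is an electronic energy at B3LYP-D3(BJ)/def2-SVP in the gas phase and a barrier is counted from the separated molecules. Start with the single point that changes the basis set alone: in electronic energy in the gas phase, the change from B3LYP-D3(BJ)/def2-SVP to B3LYP-D3(BJ)/6-31G(d)//B3LYP-D3(BJ)/def2-SVP lowers the barrier, counted from the separated molecules, by 1.6 kcal/mol. Next comes the single point with a different functional and a different basis set: in electronic energy in the gas phase, the change from B3LYP-D3(BJ)/def2-SVP to ωB97M-V/def2-TZVP//B3LYP-D3(BJ)/def2-SVP raises the barrier, counted from the separated molecules, by 4.8 kcal/mol.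

Now the barriers themselves, beginning with the level of the optimised structures. There the step has a barrier that comes to 2.4 kcal/mol in electronic energy above the separated molecules at B3LYP-D3(BJ)/def2-SVP in the gas phase. At the first single point the step has a barrier that comes to 0.8 kcal/mol in electronic energy above the separated molecules at B3LYP-D3(BJ)/6-31G(d)//B3LYP-D3(BJ)/def2-SVP in the gas phase. The same single point also yields a barrier that comes to 6.7 kcal/mol in electronic energy above the complex of the two partners at B3LYP-D3(BJ)/6-31G(d)//B3LYP-D3(BJ)/def2-SVP in the gas phase. The depth of the complex is no sharp number here: in a double-zeta basis close partners borrow each other's basis functions, and that lowers both the complex and the transition state by a few kcal/mol against the separated molecules. One single point remains on the same structures. It assigns the step a barrier that comes to 7.2 kcal/mol in electronic energy above the separated molecules at ωB97M-V/def2-TZVP//B3LYP-D3(BJ)/def2-SVP in the gas phase.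

Now the two ends of the step, the reactants `O=C=C(F)F` and `C#CC(C)(C)C(C)=O` on one side and the product `CC(=O)C(C)(C)C1=CC(F)(F)C1=O` on the other. The level of the optimised structures gives a reaction energy of -74.7 kcal/mol in electronic energy between the separate, relaxed molecules of the two sides at B3LYP-D3(BJ)/def2-SVP in the gas phase. The first single point gives a reaction energy of -76.7 kcal/mol in electronic energy between the separate, relaxed molecules of the two sides at B3LYP-D3(BJ)/6-31G(d)//B3LYP-D3(BJ)/def2-SVP in the gas phase. The second single point gives a reaction energy of -73.6 kcal/mol in electronic energy between the separate, relaxed molecules of the two sides at ωB97M-V/def2-TZVP//B3LYP-D3(BJ)/def2-SVP in the gas phase.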